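Student: How high is the barrier when the formyl group moves over and the small ring closes in one step, and what does the transition state look like?

Let us begin with what the forecaster could see. It had the two drawn structures, `[H]/N=[C:8](\N/[CH:4]=[C:1](/C)N)[CH:2]=O` and `[H]/N=[C:8]1\N[CH:4]1[C:1](C)(N)[CH:2]=O`, the bonds that change, and the method. It had no energy, no length and no bond order. The drawings show this. In the open chain the formyl carbon C2 is bonded to C8, and C8 is joined through a nitrogen to C4, which is doubly bonded to C1. C1 carries a methyl group and an amino group. In the product C8-C4 forms, giving a three-membered ring with the nitrogen. C1-C2 forms as well, C8-C2 breaks, and C1-C4 drops to a single bond.

The forecaster reasoned that both parts of the motion should be costly. It pictured the formyl group bridging two carbons in a tight arrangement. It thought that the product would give up the conjugation of the open chain. The amino group on C1 was expected to help somewhat by feeding electron density toward C1 and C4. The forecaster concluded that the geometric demands would outweigh this help, so that the barrier should be very high. The forecaster judged the product to lie above the reactant in energy, so it expected a transition state close to the product. It expected both new bonds to be fairly short there, and it thought that the ring closure would be the more advanced of the two.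

Now to the calculation, geometry before energy. The reacting atoms form a ring of four atoms at the saddle point, which has a single imaginary frequency of 912i cm-1. The ring-closing contact appears as C8-C4 at 1.73 Å at the transition state. For this distance, the forecast of 1.85 Å for C8-C4 is 0.12 Å longer than the calculated value and counts as a hit. The bond that takes up the formyl carbon is found as C1-C2 at 1.68 Å. The forecast of 2.05 Å for C1-C2 is 0.37 Å longer than the calculated value.

How far have the bonds come at that point? One convention is needed: charges are IAO charges and bond orders are Wiberg bond orders in the IAO basis, at B3LYP-D3(BJ)/def2-SVP. On that footing, C8-C4 stands at 43% of its change in bond order at the transition state, while C1-C2 stands at 77% of its change in bond order. The forecast that the ring closure would be the more advanced of the two does not hold. For the bond being given up, C8-C2 stands at 36% of its change in bond order. Over the set, the three forming and breaking bonds have made 52% of their change in bond order on average. As to where the saddle point lies on the path, the blind forecast that the transition state would be late does not hold: the transition state is central.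

That leaves the energy, and again a convention: barriers are counted from the minimum at the reactant end of the path; unless something else is named they are given in electronic energy, in the gas phase, at ωB97M-V/def2-TZVP//B3LYP-D3(BJ)/def2-SVP. The product end is reached with a reaction energy in electronic energy between the minima at the two ends of the path at ωB97M-V/def2-TZVP//B3LYP-D3(BJ)/def2-SVP in the gas phase that comes to 29.2 kcal/mol. The climb to the saddle point is a barrier in electronic energy above the minimum at the reactant end of the path at ωB97M-V/def2-TZVP//B3LYP-D3(BJ)/def2-SVP in the gas phase that comes to 96.0 kcal/mol. Set against this number, the blind forecast of 50.0 kcal/mol for the barrier in electronic energy above the minimum at the reactant end of the path at ωB97M-V/def2-TZVP//B3LYP-D3(BJ)/def2-SVP in the gas phase lies 46.0 kcal/mol under the calculated value.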